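Two bonds have to be made in `O=[C:6]=[C:2](Cl)Cl.CC[C:7]#[C:9]C(F)F>>CC[C:7]1=[C:9](C(F)F)[C:2](Cl)(Cl)[C:6]1=O`: C2-C9 and C6-C7. Nothing is drawn as breaking outright, but C2-C6 drops to a single bond, and C7-C9, a triple bond on the left, stands as a double bond on the right.

Which atoms meet? C2 carries the two chlorine atoms and C6 the oxygen, while C7 bears the ethyl group and C9 the difluoromethyl group. C2 joins C9 and C6 joins C7, so a four-membered ring closes from these four carbons. As drawn, from left to right, this step is a [2+2] cycloaddition of a ketene with an alkyne to a cyclobutenone.

Where do the geometries come from? The saddle point and the minima on both sides of it were optimised at B3LYP-D3(BJ)/def2-SVP in gas phase, and every other level here is a single point on those geometries. Two questions stay open. How high is the barrier, and how far does its number differ from level to level?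

For the energies, unless the sentence names something else, read every energy as electronic energy at B3LYP-D3(BJ)/def2-SVP in the gas phase and every barrier as measured from the complex of the two partners. The shifts come before the barriers. Begin with the first single point: going from B3LYP-D3(BJ)/def2-SVP to B3LYP/6-31G(d)//B3LYP-D3(BJ)/def2-SVP, in electronic energy in the gas phase, moves the barrier, counted from the complex of the two partners, by 0.3 kcal/mol: the two values count as about the same. Next comes another functional on the same basis set: going from B3LYP-D3(BJ)/def2-SVP to PBE0-D3(BJ)/def2-SVP//B3LYP-D3(BJ)/def2-SVP, in electronic energy in the gas phase, lowers the barrier, counted from the complex of the two partners, by 3.5 kcal/mol. Then a third functional with its own basis set: going from B3LYP-D3(BJ)/def2-SVP to ωB97X-D/6-311+G(d,p)//B3LYP-D3(BJ)/def2-SVP, in electronic energy in the gas phase, raises the barrier, counted from the complex of the two partners, by 3.6 kcal/mol.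

That settles the shifts, and the barriers themselves remain. With the saddle point and the minima on both sides kept as optimised at B3LYP-D3(BJ)/def2-SVP, the barrier in electronic energy above the complex of the two partners in the gas phase comes to 18.7 kcal/mol at B3LYP-D3(BJ)/def2-SVP, 18.4 kcal/mol at B3LYP/6-31G(d), 19.7 kcal/mol at B3LYP-D3(BJ)/def2-TZVP, 15.2 kcal/mol at PBE0-D3(BJ)/def2-SVP and 22.3 kcal/mol at ωB97X-D/6-311+G(d,p).

Now the reaction energies. The closed ring comes with a reaction energy of -52.5 kcal/mol in electronic energy between the minima at the two ends of the path at B3LYP-D3(BJ)/def2-SVP in the gas phase. The single points begin with a reaction energy of -52.8 kcal/mol in electronic energy between the minima at the two ends of the path at B3LYP/6-31G(d)//B3LYP-D3(BJ)/def2-SVP in the gas phase. Another basis set gives a reaction energy of -46.2 kcal/mol in electronic energy between the minima at the two ends of the path at B3LYP-D3(BJ)/def2-TZVP//B3LYP-D3(BJ)/def2-SVP in the gas phase. Another functional gives a reaction energy of -61.8 kcal/mol in electronic energy between the minima at the two ends of the path at PBE0-D3(BJ)/def2-SVP//B3LYP-D3(BJ)/def2-SVP in the gas phase. The calculation ends with a reaction energy of -54.9 kcal/mol in electronic energy between the minima at the two ends of the path at ωB97X-D/6-311+G(d,p)//B3LYP-D3(BJ)/def2-SVP in the gas phase.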